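Notes to self, starting from the first thought on seeing the drawing: `C[C:1]1=[C:3](C2CCC2)[CH2:5]O[CH2:4]1>>C[c:1]1[c:3](C2CCC2)[cH:5]o[cH:4]1.[H][H]`. The forecaster thought the two ring hydrogens would leave as one molecule in a single move. The step drawn here, read from left to right, is a loss of dihydrogen from a five-membered ring (a 1,4-elimination across the ring).

Reading the drawing, the ring of the reactant holds five atoms: C1, C3, C5, the oxygen and C4. C1 carries the methyl group and C3 the cyclobutyl group, and these two carbons share the ring's double bond. C5 and C4 each stand next to the oxygen. Each of them holds one of the hydrogens that leave, H5 on C5 and H4 on C4. One bond forms and two break: H5-H4 forms, while H5-C5 and C4-H4 break. On the right of the arrow stand a furan ring, with its methyl and cyclobutyl groups still on C1 and C3, and a hydrogen molecule.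

The forecaster reasoned that the furan ring in the product would drive the step. It argued that C4-H4 and H5-C5 would have to be largely broken before H5-H4 could repay them, and that the gain from the furan ring would also come late. The forecaster judged that this would be the costly part of the step. The methyl and cyclobutyl groups were thought to lower the barrier only slightly. The forecaster guessed a figure for the barrier from that cost. At the transition state both carbon-hydrogen bonds should be stretched considerably. The forming bond should still be well beyond its final length. Each bond should stand roughly midway at a central transition state.

Energies come in now, and for all of them the level is ωB97X-D/def2-SVP//B3LYP-D3(BJ)/def2-SVP in the gas phase, the energies are given in enthalpy and a barrier is counted from the reactant at its lowest located minimum, unless something else is named. How high is the climb? On the geometries optimised at B3LYP-D3(BJ)/def2-SVP, the saddle point's and those of the minima on both sides, the barrier in enthalpy above the reactant at its lowest located minimum in the gas phase comes to 46.7 kcal/mol at B3LYP-D3(BJ)/def2-SVP, 51.4 kcal/mol at M06-2X/def2-TZVP, 45.9 kcal/mol at PBE0-D3(BJ)/def2-SVP, 51.3 kcal/mol at ωB97X-D/6-311+G(d,p) and 49.9 kcal/mol at ωB97X-D/def2-SVP. The blind forecast of 56.0 kcal/mol for the barrier in enthalpy above the reactant at its lowest located minimum at ωB97X-D/def2-SVP//B3LYP-D3(BJ)/def2-SVP in the gas phase lies 6.1 kcal/mol over the calculated value. The two sides of the drawing are separated by a reaction energy of 10.4 kcal/mol at ωB97X-D/def2-SVP//B3LYP-D3(BJ)/def2-SVP in the gas phase, in enthalpy, between the separate, relaxed molecules of the two sides. Does a surrounding medium touch the climb? At B3LYP-D3(BJ)/def2-SVP, in electronic energy, the SMD (solvation model based on density) continuum model of acetonitrile in place of the gas phase moves the barrier, counted from the reactant at its lowest located minimum, by 0.0 kcal/mol: the two values count as about the same. At B3LYP-D3(BJ)/def2-SVP, in electronic energy, the SMD (solvation model based on density) continuum model of toluene in place of the gas phase moves the barrier, counted from the reactant at its lowest located minimum, by 0.2 kcal/mol: the two values count as about the same.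

Now the geometry, and the two carbon-hydrogen bonds come up for inspection. The reactant has H5-C5 measuring 1.11 Å at the reactant end of the path and C4-H4 measuring 1.11 Å. How far does the stretch go? The saddle point has C4-H4 measuring 1.51 Å at the transition state. The forecast of 1.50 Å for C4-H4 is 0.01 Å shorter than the calculated value and counts as a hit. The carbon on the other side of the oxygen comes next. H5-C5 at the transition state, 1.51 Å, and C4-H4, 1.51 Å, are about the same.

Where does the new bond stand? The departing molecule ends the path with H5-H4 measuring 0.76 Å at the product end of the path. The saddle point has H5-H4 measuring 1.06 Å at the transition state. The forecast of 1.02 Å for H5-H4 is 0.04 Å shorter than the calculated value and counts as a hit.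

Charges are worth a look for the atoms directly involved, each beside its own starting value. For these numbers and the ones coming up, charges are IAO charges and bond orders are Wiberg bond orders in the IAO basis, at B3LYP-D3(BJ)/def2-SVP. H5 starts with 0.12 e on H5 at the reactant end of the path and reaches -0.01 e on H5 at the transition state. H4 starts with 0.12 e on H4 at the reactant end of the path and reaches -0.01 e on H4 at the transition state. C5 starts with -0.03 e on C5 at the reactant end of the path and reaches 0.00 e on C5 at the transition state. C4 starts with -0.03 e on C4 at the reactant end of the path and reaches 0.00 e on C4 at the transition state.

Bond orders give the other view of the same saddle point, and the three drawn changes go first. It carries a bond order of 0.46 for H5-C5, a bond order of 0.46 for C4-H4 and a bond order of 0.43 for H5-H4. Then the ring itself, which holds the other computed changes. Its carbon framework shows a bond order of 1.22 for C5-C3, a bond order of 1.22 for C1-C4 and a bond order of 1.55 for C3-C1. The bond order of H5-C5 at the transition state, 0.46, and that of C4-H4, 0.46, are about the same.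

How do the changes run along the path? Along the path the bonds change in one stage. Along the path C4-H4 and H5-C5 change together.

How far along is each bond at the saddle point? H5-C5 has made 51% of its change in bond order at the transition state. C4-H4 has made 51% of its change in bond order. C4-H4 and H5-C5 are about equally far along at the transition state. H5-H4 has made 43% of its change in bond order at the transition state. The three forming and breaking bonds have made 48% of their change in bond order on average. The blind forecast that the transition state would be central holds: this is a central transition state.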